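`COC(=O)[C:1]1=[C:10](c2ccc(Cl)cc2)[N:7](C)[C:9](=[O:6])[C:8]1=[O:2]`

A: When someone quotes the barrier of this step, which number do they mean, given that one saddle point seems to come with several barriers?

B: Begin with the bonds, since every number belongs to them. Two bonds break, N7-C9 and C9-C8, in this reaction: `COC(=O)[C:1]1=[C:10](c2ccc(Cl)cc2)[N:7](C)[C:9](=[O:6])[C:8]1=[O:2]>>COC(=O)[C:1](/[C:10](c1ccc(Cl)cc1)=[N:7]/C)=[C:8]=[O:2].[C-:9]#[O+:6]`. The reactant holds a five-membered ring. C9 leaves that ring with O6 as carbon monoxide. Along the way N7-C10 rises to a double bond, C8-C1 rises to a double bond, C9-O6 rises to a triple bond, and C1-C10 drops to a single bond.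

The step drawn here, read from left to right, is a loss of carbon monoxide from a pyrrole-2,3-dione to an imidoylketene.

Now your question. The saddle point is one structure, and its height can be counted in several kinds of energy. How high is it when we count the bare electronic energy, and what becomes of that height as each further term comes in? Let us fix the convention for the start: energies are given in electronic energy at ωB97M-V/def2-TZVP//B3LYP-D3(BJ)/def2-SVP in the gas phase, unless something else is named, and a barrier is counted from the reactant at its lowest located minimum.

For this step the calculation finds a barrier in electronic energy above the reactant at its lowest located minimum at ωB97M-V/def2-TZVP//B3LYP-D3(BJ)/def2-SVP in the gas phase that comes to 42.6 kcal/mol. That is the number to begin from.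

The zero-point energy comes next, and with it the step has a barrier in electronic energy with zero-point energy above the reactant at its lowest located minimum at ωB97M-V/def2-TZVP//B3LYP-D3(BJ)/def2-SVP in the gas phase that comes to 39.2 kcal/mol.

Enthalpy is the following kind, and here the step shows a barrier in enthalpy above the reactant at its lowest located minimum at ωB97M-V/def2-TZVP//B3LYP-D3(BJ)/def2-SVP in the gas phase that comes to 39.9 kcal/mol.

The next kind is the quantity that enters the rate constant of a step: the thermal cost, at a given temperature, of passing from the reactant to the saddle point.

In its harmonic form the calculation arrives at a barrier in free energy (harmonic, 1 atm) above the reactant at its lowest located minimum at ωB97M-V/def2-TZVP//B3LYP-D3(BJ)/def2-SVP in the gas phase that comes to 38.3 kcal/mol.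

What happens when the low modes are handled differently? With the treatment after Grimme, the step has a barrier in free energy (low modes after Grimme, 1 atm) above the reactant at its lowest located minimum at ωB97M-V/def2-TZVP//B3LYP-D3(BJ)/def2-SVP in the gas phase that comes to 38.6 kcal/mol.

One choice remains, the standard state. On the molar scale the harmonic treatment yields a barrier in free energy (harmonic, 1 M) above the reactant at its lowest located minimum at ωB97M-V/def2-TZVP//B3LYP-D3(BJ)/def2-SVP in the gas phase that comes to 38.3 kcal/mol.

The treatment after Grimme on that standard state brings a barrier in free energy (low modes after Grimme, 1 M) above the reactant at its lowest located minimum at ωB97M-V/def2-TZVP//B3LYP-D3(BJ)/def2-SVP in the gas phase that comes to 38.6 kcal/mol.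

And where does the step lead, once carbon monoxide has gone?

The path has a reaction energy in electronic energy between the minima at the two ends of the path at B3LYP-D3(BJ)/def2-SVP in the gas phase that comes to 36.2 kcal/mol.

The step has a reaction energy in electronic energy between the minima at the two ends of the path at ωB97M-V/def2-TZVP//B3LYP-D3(BJ)/def2-SVP in the gas phase that comes to 26.5 kcal/mol.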